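`CC[CH2:8][C@@H:3](C=O)[O:9][C:1](SC)=[S:4]>>CC/[CH:8]=[CH:3]\C=O.CS[C:1](=[O:9])[SH:4]`

`CO[CH2:8][C@@H:3](C=O)[O:9][C:1](SC)=[S:4]>>CO/[CH:8]=[CH:3]\C=O.CS[C:1](=[O:9])[SH:4]`

As drawn, from left to right, either reaction is a Chugaev elimination.

The ethyl member and the methoxy member share the same reacting core. In each starting material, C3 carries an aldehyde group and O9. O9 is joined to C1 of a methyl xanthate, and C1 also holds the thione sulfur S4 and a methylthio group. C8 is bonded to C3 and holds H8.

The bond changes are the same in both reactions. S4 takes H8 from C8, so the H8-S4 bond forms and the H8-C8 bond breaks. The C3-O9 bond breaks as well, which parts the xanthate from the carbon chain. C8-C3 rises to a double bond, O9-C1 rises to a double bond, and C1-S4 drops to a single bond.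

One group is changed, and it sits on C8, an atom that loses its bond to H8. The ethyl member has an ethyl group there, attached through carbon. The methoxy member has a methoxy group there, attached through its oxygen.

Each reaction gives two products. One is an unsaturated aldehyde that keeps the changed group on the alkene carbon C8. The other is common to both: C1 bears O9 as a carbonyl oxygen, the methylthio group and S4, with the former H8 on S4.

The barriers are given in electronic energy, all of them at B3LYP-D3(BJ)/def2-SVP; the zero of both barriers is the reactant at its lowest located minimum; both media use one set of geometries, optimised in the gas phase; gaps of 1.0 kcal/mol or less are left uncalled.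

In the gas phase the calculation gives 38.4 kcal/mol for the ethyl member and 39.4 kcal/mol for the methoxy member; at 1.0 kcal/mol apart the two are too close to call.

The ethyl member comes to a barrier of 37.6 kcal/mol in a conductor-like polarizable continuum model of toluene, the methoxy member to one of 38.7 kcal/mol; the gap is 1.1 kcal/mol, and the lower barrier is the ethyl member's.

Going from the gas phase to the conductor-like model of toluene, the barrier of the ethyl member moves by -0.8 kcal/mol, that of the methoxy member by -0.7 kcal/mol; with its sign, as the methoxy member's barrier less the ethyl member's, the gap reads +1.0 kcal/mol and then +1.1 kcal/mol: a move of 0.1 kcal/mol.

With 119 pairs of 134 reactions of this class counted, a single barrier moves by a median of 0.8 kcal/mol, the gap of a pair by a median of 0.3 kcal/mol, signs left aside; eight of ten gaps stay within 0.6 kcal/mol; of the 86 pairs with a called gap in the gas phase the order is the same in the conductor-like model of toluene for 80, the other way round for none and too close to call for 6; this pair is among those counted.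

For a further pair of this class, what the gap is in the gas phase serves as the estimate in the conductor-like model of toluene, and eight of ten stay within 0.6 kcal/mol of that; a single barrier is another matter: its median move, 0.8 kcal/mol, is at least twice the gap's, 0.3 kcal/mol; these numbers leave aside how near the continuum model comes to the truth.

This pair's gap moves by 0.1 kcal/mol, within the allowance of 0.6 kcal/mol; and an order that cannot be called in the gas phase is called in the conductor-like model of toluene: the lower barrier is the ethyl member's.

How often such an estimate holds was counted on some computed cases of the class; for further cases it may hold less often.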